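`COC(=O)Oc1ccccc1[C:7]1=[CH:8][C:2](=[O:1])[C:9](=[O:6])[O:4]1>>COC(=O)Oc1ccccc1[C:7]([CH:8]=[C:2]=[O:1])=[O:4].[C-:9]#[O+:6]`

`c1ccc([C:7]2=[CH:8][C:2](=[O:1])[C:9](=[O:6])[O:4]2)c(C2OCCO2)c1>>c1ccc([C:7]([CH:8]=[C:2]=[O:1])=[O:4])c(C2OCCO2)c1.[C-:9]#[O+:6]`

The two reactions drawn here belong to one class: read from left to right, each is a loss of carbon monoxide from a furan-2,3-dione to an alpha-oxoketene.

In the methoxycarbonyloxy member and the 1,3-dioxolan-2-yl member alike, the reacting part is the same five-membered ring. It runs from C7 through C8, C2, C9 and O4 back to C7. C2 and C9 are neighbouring ring carbonyl carbons that carry O1 and O6, O4 is the ring oxygen, and C7 and C8 share the ring's carbon-carbon double bond. In both members two bonds break, O4-C9 and C9-C2, and no bond forms between atoms that were apart. C9 and O6 leave the ring, and C9-O6 rises to a triple bond. In the open chain that remains, O4-C7 rises to a double bond, C8-C7 drops to a single bond and C2-C8 rises to a double bond. C7 is then a ketone carbon bearing O4, and C2 is the central carbon of a ketene, bonded to C8 and O1.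

The one group that is changed stands on the benzene ring carried by C7, on a ring carbon ortho to the one bonded to C7. It sits on no reacting atom and next to none: two bonds separate that ortho carbon from C7. In the methoxycarbonyloxy member the ortho carbon bears an oxygen leading to a carbonyl carbon with a methoxy group. In the 1,3-dioxolan-2-yl member it bears the carbon between the two oxygens of a saturated five-membered ring. The products of each member are carbon monoxide and an alpha-oxoketene with the ortho group still in place.

Both media are asked on one set of geometries, optimised in the gas phase; two barriers that lie 1.0 kcal/mol or less apart count as too close to call; the zero of both barriers is the reactant at its lowest located minimum; electronic energy and the level B3LYP-D3(BJ)/def2-SVP hold for every barrier here.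

The methoxycarbonyloxy member comes to a barrier of 29.1 kcal/mol in the gas phase, the 1,3-dioxolan-2-yl member to one of 29.9 kcal/mol; the gap, 0.8 kcal/mol, is too close to call.

In a conductor-like polarizable continuum model of acetonitrile the barrier is 31.6 kcal/mol for the methoxycarbonyloxy member and 32.9 kcal/mol for the 1,3-dioxolan-2-yl member; the methoxycarbonyloxy member's is the lower by 1.3 kcal/mol.

The change from the gas phase to the conductor-like model of acetonitrile moves the methoxycarbonyloxy member's barrier by +2.5 kcal/mol and the 1,3-dioxolan-2-yl member's by +3.0 kcal/mol; with its sign, as the 1,3-dioxolan-2-yl member's barrier less the methoxycarbonyloxy member's, the gap reads +0.8 kcal/mol and then +1.3 kcal/mol: a move of 0.5 kcal/mol.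

Among 345 counted pairs that 238 reactions of the class form, a single barrier moves by a median of 3.0 kcal/mol, the gap of a pair by a median of 0.4 kcal/mol, signs left aside; eight of ten gaps keep within 0.9 kcal/mol; where the gap is called in the gas phase, in 196 pairs, the order holds in the conductor-like model of acetonitrile in 183, turns in none and is too close to call in 13; this pair is one of those counted.

As for a further pair of this class, the gap in the gas phase stands for the gap in the conductor-like model of acetonitrile, give or take 0.9 kcal/mol in eight cases of ten; a barrier by itself moves by 3.0 kcal/mol in the median, at least twice as far as a gap (0.4 kcal/mol); how true the continuum model is lies outside these numbers.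

This pair's own move of the gap, 0.5 kcal/mol, lies within the 0.9 kcal/mol of eight in ten; the order of the two is too close to call in the gas phase and called in the conductor-like model of acetonitrile, with the methoxycarbonyloxy member the lower.

How often such an estimate holds was counted on some computed cases of the class; for further cases it may hold less often.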